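`N#C[C:1]1=[CH:2][CH:7]=[CH:5]C1.C[CH:6]=[O:3]`

Six atoms make up the ring of reacting atoms at the saddle point: C1, C2, C7 and C5 of the diene `N#CC1=CC=CC1`, and C6 and O3 of the aldehyde `CC=O`. The labelled reaction is `N#C[C:1]1=[CH:2][CH:7]=[CH:5]C1.C[CH:6]=[O:3]>>C[C@@H:6]1[C@@H:5]2C[C@@:1](C#N)([CH:2]=[CH:7]2)[O:3]1`.

Which bonds change as drawn? C5-C6 forms and C1-O3 forms. Inside the diene, C2-C1 drops to a single bond and C5-C7 drops to a single bond, while C7-C2 rises to a double bond. In the aldehyde, C6-O3 drops to a single bond. C1 carries the cyano group and C6 carries the methyl group, and both groups are still there in the bicyclic product `C[C@H]1O[C@]2(C#N)C=C[C@H]1C2`. The saddle point that was located is the exo one.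

Where do the structures come from? The saddle point and the minima on both sides of it were optimised at B3LYP-D3(BJ)/def2-SVP in the gas phase. Every other level named below is a single point on those structures. As for the convention, what follows is electronic energy at B3LYP-D3(BJ)/def2-SVP in the gas phase wherever nothing else is named, with each barrier counted from the separated molecules.

How high is the barrier at the level that gave the structures, and what does the step return? The calculation finds a 23.4 kcal/mol barrier in electronic energy above the separated molecules at B3LYP-D3(BJ)/def2-SVP in the gas phase. For the step as a whole it comes to a -1.1 kcal/mol reaction energy in electronic energy between the separate, relaxed molecules of the two sides at B3LYP-D3(BJ)/def2-SVP in the gas phase.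

What do the same structures give once the dispersion term is left out? The single points yield a 30.1 kcal/mol barrier in electronic energy above the separated molecules at B3LYP/def2-SVP//B3LYP-D3(BJ)/def2-SVP in the gas phase. Beside it stands a 5.3 kcal/mol reaction energy in electronic energy between the separate, relaxed molecules of the two sides at B3LYP/def2-SVP//B3LYP-D3(BJ)/def2-SVP in the gas phase. On the term itself, at B3LYP-D3(BJ)/def2-SVP, in electronic energy, the D3(BJ) dispersion term lowers the barrier, counted from the separated molecules, by 6.7 kcal/mol.

What does the third level give, which has its own name for both parts of the method? Here the computed result is a 22.8 kcal/mol barrier in electronic energy above the separated molecules at PBE0-D3(BJ)/def2-TZVP//B3LYP-D3(BJ)/def2-SVP in the gas phase. The product side comes out as a -5.6 kcal/mol reaction energy in electronic energy between the separate, relaxed molecules of the two sides at PBE0-D3(BJ)/def2-TZVP//B3LYP-D3(BJ)/def2-SVP in the gas phase. How far apart do this barrier and that of the structures' own level stand? Going from B3LYP-D3(BJ)/def2-SVP to PBE0-D3(BJ)/def2-TZVP//B3LYP-D3(BJ)/def2-SVP, in electronic energy in the gas phase, moves the barrier, counted from the separated molecules, by 0.5 kcal/mol, which counts as about the same.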